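The forecaster thought at once of a retro-ene fragmentation in which a hydrogen of the terminal methyl group would go to the central allene carbon. The structures as drawn are these. The reactant is `C=[C:7]=[CH:8][CH:1](O)[CH2:4][CH3:9]`, and the products are `[CH2:9]=[CH2:4]` and `C=[CH:7]/[CH:8]=[CH:1]/O`. Between the two sides C7-H9 forms, C9-H9 breaks and C4-C1 breaks. C4-C9 rises to a double bond, C1-C8 rises to a double bond, and C7-C8 drops to a single bond. The reacting atoms H9, C9, C4, C1, C8 and C7 make up a ring of six atoms at the transition state.

On the barrier the forecaster reasoned from the groups. It reasoned that the central allene carbon would accept a hydrogen willingly, since a cumulated system would turn into a conjugated diene. The forecaster expected this to pull the barrier below that of a simple alkene cleavage of the same kind. The hydroxyl group on C1 was expected to donate into the new double bond and to stabilise partial positive character on that carbon. Against this the forecaster argued that the ethyl group would offer a strong bond to hydrogen, and that the unsubstituted alkene product would be unstabilised. The barrier should for that reason stay well up, in the forecaster's view, though under the usual hydrocarbon range.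

On the geometry the forecaster pictured a breaking carbon-carbon bond that would be considerably stretched. The migrating hydrogen was expected to lie roughly in the middle between its two carbons. The forecaster judged that the bond changes would be about evenly divided between the two sides, and it concluded that the transition state should be central.

Bond orders (Wiberg, IAO basis) and IAO charges are ours, at B3LYP-D3(BJ)/def2-SVP on the geometries of the RGD1 data set. The saddle point and the energies are that set's own: electronic energies at B3LYP-D3/TZVP in the gas phase, each side as the set optimised it, each molecule on its own. The set assigned the saddle point to this reaction with a trained classifier, and it reports no path followed from it at a DFT level.

The hydrogen comes up before anything else. The optimised saddle point has C9-H9 at 1.44 Å at the transition state, and the forecast of 1.35 Å for C9-H9 is 0.09 Å shorter than the calculated value and counts as a hit. On the other side of H9 stands the new bond: C7-H9 at the transition state, 1.30 Å, is shorter than C9-H9, 1.44 Å. In bond orders the same two contacts appear as C9-H9 with a bond order of 0.41 at the transition state and C7-H9 with a bond order of 0.52.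

Next is the carbon-carbon bond that opens the chain. The calculation finds C4-C1 at 1.99 Å. As to this distance, the forecast of 2.15 Å for C4-C1 is 0.16 Å longer than the calculated value. Its bond order can be set beside that of the bond to hydrogen: the bond order of C4-C1 at the transition state, 0.52, is larger than that of C9-H9, 0.41. The three bonds that only change their order show C4-C9 with a bond order of 1.38 at the transition state, C1-C8 with a bond order of 1.33 and C7-C8 with a bond order of 1.38.

How far has each bond come at the saddle point? For the hydrogen transfer, C7-H9 has made 55% of its change in bond order, and C9-H9 has made 58% of its change in bond order. C9-H9 and C7-H9 are about equally far along at the transition state. For the chain, C4-C1 has made 47% of its change in bond order at the transition state. Over all of them, the three forming and breaking bonds have made 53% of their change in bond order on average, and the computed bond orders yield a synchronicity of 0.94 at the transition state. The blind forecast that the transition state would be central holds: the transition state is central.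

The energies remain. The fragmentation has an 8.6 kcal/mol reaction energy. The back reaction of the two products has a 43.5 kcal/mol reverse barrier above the separate products. In the forward direction the data set has a barrier above the reactant that comes to 52.1 kcal/mol. On that height, the blind forecast of 47.0 kcal/mol for the barrier lies 5.1 kcal/mol under the calculated value.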